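What could the forecaster see, and what not? It had the drawn structures, the list of bonds that change, the method and the medium. It had no number of the calculation. The reactant is `C[C@H:8]([OH:3])[CH2:2][C:1]#N`, and the products are `C[CH:8]=[CH2:2]` and `N#[C:1][OH:3]`.

What do the drawings alone say? In the reactant the hydroxyl oxygen O3 sits on C8, which also bears a methyl group. C8 is bonded to the methylene carbon C2, and C2 carries the cyano carbon C1. Between reactant and products O3-C1 forms, C2-C1 breaks and C8-O3 breaks. C8-C2 rises to a double bond. The four reacting atoms C8, C2, C1 and O3 make up a ring of four at the transition state.

How high did the forecaster think the barrier would be? The forecaster reasoned that a ring of four atoms would give poor overlap for the new oxygen-carbon bond. It reasoned that the new pi bond would pay back only near the product side, and that the linear cyano carbon would resist bending. The methyl group and the cyano group were expected to help, but the forecaster thought that neither would change the cost by much. From this it guessed its barrier.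

Where did it think the transition state would lie? The forecaster judged that the products should stand above the reactant. It argued that an uphill four-centre step should have a late transition state, with both breaking bonds expected to be long. The carbon-carbon bond was expected to be the longer of the two, because the forecaster thought that oxygen would hold on more strongly.

Whose numbers come next? The saddle point and the energies, at B3LYP-D3/TZVP, come from the RGD1 data set, which assigned the saddle point to this reaction with a trained classifier and reports no path followed from it at a DFT level; ours, on the data set's geometries, are the bond orders and charges, at B3LYP-D3(BJ)/def2-SVP. On the convention: energies are given in electronic energy at B3LYP-D3/TZVP in the gas phase, unless something else is named, and a barrier is counted from the reactant as the data set optimised it on its own.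

What does the saddle point look like? The calculation gives O3-C1 at 1.53 Å and C2-C1 at 1.61 Å and C8-O3 at 1.96 Å at the transition state.

How far has each bond changed there? A word on the measures: the bond orders are of Wiberg's kind, in the IAO basis and the charges are IAO charges, at B3LYP-D3(BJ)/def2-SVP on the data set's geometries. On the forming bond: O3-C1 has made 59% of its change in bond order at the transition state. On the two breaking bonds: C8-O3 has made 56% of its change in bond order, and C2-C1 has made 25% of its change in bond order. Side by side, the bond order of C2-C1 at the transition state, 0.79, is larger than that of C8-O3, 0.42. The calculation also gives a C8-C2 bond order of 1.14 at the transition state. On the whole ring: the three forming and breaking bonds have made 47% of their change in bond order on average. The calculation assigns the step a synchronicity of 0.76 at the transition state.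

Where does the charge sit? The calculation gives a charge of -0.48 e on O3 at the transition state and a charge of -0.31 e on C2. The two other ring atoms carry a charge of 0.22 e on C1 and a charge of 0.08 e on C8.

How high is the climb? The calculation gives a barrier of 75.8 kcal/mol in electronic energy at B3LYP-D3/TZVP in the gas phase (above the reactant as the data set optimised it on its own).

How do the two sides compare? The calculation gives a 33.3 kcal/mol reaction energy in electronic energy at B3LYP-D3/TZVP in the gas phase (between the molecules of the two sides, each as the data set optimised it on its own).

And the way back? For the reverse reaction the calculation gives a reverse barrier of 42.4 kcal/mol in electronic energy at B3LYP-D3/TZVP in the gas phase (above the separate products, each as the data set optimised it on its own).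

What became of the forecast, item by item? On the barrier: the blind forecast of 62.0 kcal/mol for the barrier in electronic energy at B3LYP-D3/TZVP in the gas phase (above the reactant as the data set optimised it on its own) lies 13.8 kcal/mol under the calculated value.

On the position of the saddle point: the blind forecast that the transition state would be late does not hold: the saddle point is central.

On the carbon-carbon bond that breaks: the blind forecast of 2.15 Å for C2-C1 at the transition state is 0.54 Å longer than the calculated value.

On the carbon-oxygen bond that breaks: the forecast of 2.05 Å for C8-O3 is 0.09 Å longer than the calculated value and counts as a hit.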